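`C1C[C:7](=[CH2:4])[C:8](=[CH2:9])C1.CC[CH:2]=[S:1]>>CC[C@H:2]1[CH2:4][C:7]2=[C:8](CCC2)[CH2:9][S:1]1`

`C1C[C:7](=[CH2:4])[C:8](=[CH2:9])C1.c1coc([CH:2]=[S:1])n1>>c1coc([C@@H:2]2[CH2:4][C:7]3=[C:8](CCC3)[CH2:9][S:1]2)n1`

One class holds both reactions shown: taken from left to right as drawn, either one is a hetero-Diels-Alder reaction of a diene with a thiocarbonyl compound.

One swap separates the two drawings: the ethyl member carries an ethyl group on C2, and the oxazol-2-yl member carries an oxazol-2-yl ring there, attached through the ring carbon between its oxygen and nitrogen. Left-hand side of both members: the diene, a five-membered carbocycle whose neighbouring ring atoms C7 and C8 each bear a methylene end, C4 on C7 and C9 on C8, and the thiocarbonyl partner with its C2-S1 double bond. Right-hand side of both members: one product molecule, in which a six-membered ring of S1, C2, C4, C7, C8 and C9 shares the C7-C8 edge with the five-membered carbocycle. Bonds present on the right-hand side alone: C4-C2 forms and C9-S1 forms. C2-S1 drops to a single bond, C4-C7 and C8-C9 each drop to a single bond, and C7-C8 rises to a double bond. Position of the swapped group: directly on C2, an atom whose bonds change, on both sides of both reactions. On the right-hand side, C2 is bonded to S1, C4 and that group.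

Neither the kind of energy nor the medium changes: each number is an electronic reaction energy in the gas phase; right-hand side less left-hand side, taken between the separate, relaxed molecules of the two sides: that is either member's reaction energy; structures are not part of the comparison: reactants and products are those optimised at B3LYP-D3(BJ)/def2-SVP for both levels; reaction energies are ranked with their signs, the more negative being the lower, and not ranked at 1.0 kcal/mol or less apart.

At M06-2X/def2-TZVP the reaction energy of the ethyl member is -45.7 kcal/mol and that of the oxazol-2-yl member -44.2 kcal/mol: the ethyl member is lower in reaction energy by 1.5 kcal/mol.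

At ωB97M-V/def2-TZVP, -47.1 kcal/mol is computed as the reaction energy of the ethyl member, -46.9 kcal/mol as that of the oxazol-2-yl member; with a difference of 0.2 kcal/mol no lower member is named.

Subtracting the ethyl member's reaction energy from the oxazol-2-yl member's gives the energy of a formal exchange: the oxazol-2-yl member's reaction forwards, the ethyl member's backwards.

Between M06-2X/def2-TZVP and ωB97M-V/def2-TZVP the shifts in reaction energy are -1.4 kcal/mol for the ethyl member, -2.7 kcal/mol for the oxazol-2-yl member; that takes the difference from +1.5 kcal/mol to +0.2 kcal/mol: a change of 1.3 kcal/mol.

For 32 counted pairs from 54 reactions of the class, signs aside, the median is 2.6 kcal/mol for a reaction energy's shift and 0.1 kcal/mol for a difference's change, and 0.3 kcal/mol bounds the change in eight pairs out of ten; a lower member is named at M06-2X/def2-TZVP in 26 pairs; at ωB97M-V/def2-TZVP that member stays lower in 25, gives way in none, and the call is too close in 1; this pair was itself counted for the class.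

On a further pair from this class, no correction is applied: the difference at M06-2X/def2-TZVP is taken over at ωB97M-V/def2-TZVP, and eight times out of ten that misses by 0.3 kcal/mol or less; in 25 of the 26 ranked pairs the lower member stays the same; for a single reaction energy the median shift is 2.6 kcal/mol: at least twice a difference's 0.1 kcal/mol; what is measured is the change of level, not the error of either level.

In this pair the difference changes by 1.3 kcal/mol, outside the rule's 0.3 kcal/mol; and a ranking is possible at M06-2X/def2-TZVP (the ethyl member lower) but not at ωB97M-V/def2-TZVP.

How often such an estimate holds was counted on some computed cases of the class; for further cases it may hold less often.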